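How high is the barrier for moving a hydride from copper onto an alkene carbon in this complex? The drawing gives the step: `[CuH:3]<-1(<-[C:1]2N(C=CN2c2c(C)cc(cc2C)C)c2c(C)cc(C)cc2C)<-[CH:5](CNC(=S)N/N=C/c2ccc(c(c2)Cn2cc([N+]([O-])=O)cn2)OC)=[CH2:2]1>>[Cu:3]([C@H:5]([CH3:2])CNC(N/N=C/c1cc(Cn2cc(cn2)[N+](=O)[O-])c(OC)cc1)=S)<-[C:1]1N(c2c(cc(C)cc2C)C)C=CN1c1c(cc(C)cc1C)C`. What happens here is an insertion of an alkene into a copper-hydrogen bond that leaves copper on the inner carbon. On Cu3 sit the hydride H3, the carbon C1 and the alkene pair C5 and C2, the pair held side-on. C5 bears a side chain that ends in a thiosemicarbazone of an aryl aldehyde, and the ring of that aldehyde carries a methoxy group and a nitropyrazolylmethyl group. In the starting complex Cu3 bears a dimesityl imidazolylidene carbene. Does H3 pass to C2 or to C5? As the drawing has it, C2-H3 forms, and Cu3-H3 and Cu3-C2 break. In the final form C2 is a methyl carbon and C5 holds Cu3. The direction of addition was set by the drawing and not found by the calculation, and the direction with Cu3 on C2 is not told here. No other reactive group of the molecule was tried. The source of the energies and structures is OrbMol v2 (a neural network potential); OrbMol v2 was fitted to ωB97M-V/def2-TZVPD; a small network trained at that level on like steps corrected geometries and energies alike. The complex was taken as a singlet throughout.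

How far has H3 reached towards C2 at the saddle, and does Cu3 loosen its hold on either atom? At the start Cu3-H3 is 1.56 Å, at the transition state 1.62 Å; at the start Cu3-C2 is 2.03 Å, at the saddle point 2.02 Å. C2-H3 is 1.54 Å at the transition state. Does the alkene link stretch on the way up? C5-C2 is 1.38 Å at the start and 1.45 Å at the transition state. Does Cu3 keep its carbene? Cu3-C1 is 1.91 Å at the transition state. No bond lengths are given for the end, as too few were checked.

What do the energies say about the climb and the final form? Values are gas-phase electronic energy, counted from the first minimum. The step passes over an activation barrier of 17.0 kcal/mol. The barrier belongs to one initial conformer. The profile also carries a barrier of 32.6 kcal/mol for the way back. Does the final form lie above or below the start? Counted from the start, the final form is 15.6 kcal/mol lower. The electronic energies hold no zero-point energy, while a hydrogen moves in this step. The earlier and later steps of the cycle were not computed.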